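Let us begin with what stands on the board. The first molecule is `COC(=O)[N:7]=[N+:1]=[N-:3]`. Its chain of three nitrogens runs N7, N1, N3; the ester group sits on N7, and N3 stands bare at the other end. The second molecule is `C/[CH:5]=[CH:4]/C1OCCO1`. Its double bond joins C5 and C4. C5 carries a methyl group, and C4 carries a five-membered ring with two oxygens, attached through the carbon between those oxygens. The two substituents lie trans across the double bond as drawn.

The two ends of the nitrogen chain have to meet the two ends of the double bond, and there are two ways to pair them. Path 1 is `COC(=O)[N:7]=[N+:1]=[N-:3].C/[CH:5]=[CH:4]/C1OCCO1>>COC(=O)[N:7]1[N:1]=[N:3][C@H:4](C2OCCO2)[C@H:5]1C`, in which N7-C5 forms and N3-C4 forms. Path 2 is `COC(=O)[N:7]=[N+:1]=[N-:3].C/[CH:5]=[CH:4]/C1OCCO1>>COC(=O)[N:7]1[N:1]=[N:3][C@@H:5](C)[C@@H:4]1C1OCCO1`, in which N7-C4 forms and N3-C5 forms. Each product is a five-membered ring built from N7, N1, N3 and the two alkene carbons, with N7-N1 and C4-C5 each dropped to a single bond. In the ring of path 1, the methyl-bearing C5 is bonded to N7, and C4 with its oxygen ring is bonded to N3. In the ring of path 2, the pairing is reversed, and the ester group and the oxygen ring stand on neighbouring ring atoms.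

What would one expect from these structures alone? The forecaster reasoned that the ester group on N7 would make the azide an electron-poor dipole. It argued that the filled pi orbital of the alkene should then interact mainly with the empty orbital of the azide. The forecaster judged that N3 would be the more electrophilic end and that N7 would be poor at accepting electrons. On the alkene side, it expected the methyl group to push electron density into the double bond and to make C4 the more nucleophilic carbon. The forecaster thought that C4 should pair with N3 and C5 with N7. It reasoned that path 2 would join the acetal-bearing carbon to the poorer nitrogen, and that the neighbouring ring and ester group would add a penalty. The forecaster thought that these effects would reinforce each other and that each would be moderate. The forecaster expected that path 1 would have the lower barrier and guessed a size for the gap.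

The level is ωB97M-V/def2-TZVP//B3LYP-D3(BJ)/def2-SVP in the gas phase, the energies are given in electronic energy and a barrier is counted from the separated molecules, unless something else is named. Now the two barriers. The blind forecast that path 1 would have the lower barrier holds: the barrier in electronic energy above the separated molecules at ωB97M-V/def2-TZVP//B3LYP-D3(BJ)/def2-SVP in the gas phase on path 2, 21.1 kcal/mol, is higher than that on path 1, 19.7 kcal/mol. And the size of the gap: the blind forecast of 2.0 kcal/mol for the gap by which path 1 would lie below the other, both barriers taken in electronic energy above the separated molecules at ωB97M-V/def2-TZVP//B3LYP-D3(BJ)/def2-SVP in the gas phase, came out 0.6 kcal/mol too large, which counts as a hit.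

Next we walk along each path to its saddle point, where the five reacting atoms close into a ring. The bond orders are of Wiberg's kind, in the IAO basis, at B3LYP-D3(BJ)/def2-SVP. We take the two new bonds of path 1 to begin with. N7-C5 stands at 29% of its change in bond order at the transition state of path 1, and N3-C4 stands at 34% of its change in bond order. Path 2 gets the same two questions. N7-C4 stands at 33% of its change in bond order at the transition state of path 2, and N3-C5 stands at 38% of its change in bond order. The two paths are about the same in the mean share of their change in bond order that the two forming bonds have made and the synchronicity, all at the transition state. The transition state is early in both paths.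

Now we set the two saddle points on one line. Path 1 is favoured over path 2, of the paths computed, and the barrier in electronic energy above the separated molecules at ωB97M-V/def2-TZVP//B3LYP-D3(BJ)/def2-SVP in the gas phase of path 2 lies 1.4 kcal/mol above that of path 1. Beyond the saddle points lie the two ring products, and the reaction energy in electronic energy between the separate, relaxed molecules of the two sides at ωB97M-V/def2-TZVP//B3LYP-D3(BJ)/def2-SVP in the gas phase on path 1, -35.0 kcal/mol, is lower than that on path 2, -33.8 kcal/mol. On the board we also want one further pair of barriers, and here the barrier in electronic energy above the separated molecules at B3LYP-D3(BJ)/def2-SVP in the gas phase on path 1, 12.2 kcal/mol, and that on path 2, 13.2 kcal/mol, are about the same.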